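What does the step `C=CC[N+:6](=[CH2:7])[O-:4].C=CC[CH:2]=[CH2:8]>>C=CC[N:6]1[CH2:7][C@H:2](CC=C)[CH2:8][O:4]1` do to its bonds, and how high is its barrier?

In `C=CC[N+:6](=[CH2:7])[O-:4]`, N6 carries three groups: the oxygen O4, the methylene carbon C7 joined to it by a double bond, and an allyl group. N6 bears the formal positive charge and O4 the formal negative charge, so C7, N6 and O4 make up a nitrone. The allyl group on N6 ends in an alkene of its own, and this alkene is drawn unchanged on both sides of the arrow. In `C=CC[CH:2]=[CH2:8]`, two terminal alkenes are linked through one methylene group. Only one of them reacts: C8 is its methylene end, and C2 is its internal carbon, which bears the rest of the chain, an allyl group.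

Setting the two sides against each other gives the bond changes. C7 is bonded to C2 in the product, and O4 is bonded to C8, so C7-C2 forms and O4-C8 forms. C7-N6 drops to a single bond, and C2-C8 drops to a single bond. N6-O4 is drawn as a single bond on both sides, and the formal charges on N6 and O4 are absent in the product. The result is `C=CC[C@@H:2]1[CH2:8][O:4][N:6](CC=C)[CH2:7]1`, an isoxazolidine: a five-membered ring that runs through O4, N6, C7, C2 and C8. One allyl group stands on N6 and the other on C2, which is a stereocentre as drawn. The transition state has the reacting atoms in a ring of five and is exo.

No structure was relaxed in a solvent: each number there rests on single points at the gas-phase geometries and is set against the gas phase; energies are electronic, at B3LYP-D3(BJ)/def2-SVP, the barrier counted from the complex of the two partners; 0.5 kcal/mol or less counts as about the same. For this saddle point the calculation finds a barrier of 14.9 kcal/mol in the gas phase. With the conductor-like model, acetonitrile raises the barrier by 0.8 kcal/mol; toluene raises it by 0.4 kcal/mol: the second counts as about the same as in the gas phase. With SMD, acetonitrile raises the barrier by 0.3 kcal/mol; toluene raises it by 0.1 kcal/mol: both count as about the same as in the gas phase. The conductor-like model and SMD lie within 0.5 kcal/mol of each other in the barrier, for each solvent. By charge is meant the IAO charge. The labelled atoms are C7, N6 and O4 of the nitrone and C2 and C8 of the reacting alkene, and at them C7-C2 and O4-C8 form, and C7-N6 and C2-C8 drop to single bonds. At the transition state the labelled atoms bear 0.30 e less charge, signs aside, than at the reactant end of the path. Of every 100 steps computed alike whose labelled atoms bear over 0.10 e less charge, signs aside, at the transition state, acetonitrile in the conductor-like model lowers the barrier in 31, leaves it about the same in 35 and raises it in 34: this step is one of the 34 with the higher barrier; in SMD acetonitrile leaves this step's barrier about the same.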